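`c1ccc([C:1]2=[N:4][C@H:9](C3CC3)[CH2:5]2)cc1>>c1ccc([C:1](/[N:4]=[CH:9]\C2CC2)=[CH2:5])cc1`

`c1ccc([C:1]2=[N:4][C@H:9](c3ccccn3)[CH2:5]2)cc1>>c1ccc([C:1](/[N:4]=[CH:9]\c2ccccn2)=[CH2:5])cc1`

One class holds both reactions shown: taken from left to right as drawn, either one is a four-electron ring opening of a 1-azetine.

The cyclopropyl member and the 2-pyridyl member start from one core: a four-membered ring of three carbons and one nitrogen, with a phenyl group on one of the ring carbons. On that core both members make the same bond changes, told here once for the pair. On the left-hand side, C1 carries the phenyl group and is double-bonded to N4; N4 is singly bonded to C9, C9 to C5, and C5 back to C1. On the right-hand side the ring is gone and an open chain stands in its place, with C5 as a methylene end. C5-C9 breaks. C5-C1 rises to a double bond. N4-C9 rises to a double bond. C1-N4 drops to a single bond. No bond appears between two atoms that were unbonded on the left.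

The one group that differs sits on C9. The cyclopropyl member has a three-membered carbon ring there. The 2-pyridyl member has a six-membered ring holding one nitrogen there, joined through the ring carbon next to that nitrogen. On the left-hand side the group stands directly on C9, one end of the bond C5-C9 that breaks. On the right-hand side it stands on C9, at the end of the double bond N4-C9.

Two reaction energies within 1.0 kcal/mol of each other are too close to call; otherwise the more negative one is named as the lower; only the level changes; the reaction energies stay electronic and in the gas phase; at neither level is a structure relaxed again: reactants and products stand as optimised at B3LYP-D3(BJ)/def2-SVP; right-hand side less left-hand side, taken between the reactant and the product, each at its lowest located minimum: that is either member's reaction energy.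

At B3LYP/def2-SVP, -3.3 kcal/mol is computed as the reaction energy of the cyclopropyl member, 0.7 kcal/mol as that of the 2-pyridyl member, so that the cyclopropyl member lies 4.0 kcal/mol lower.

The reaction energies at B3LYP-D3(BJ)/def2-SVP are -4.6 kcal/mol (the cyclopropyl member) and -1.5 kcal/mol (the 2-pyridyl member): a difference of 3.1 kcal/mol, and the cyclopropyl member lies lower.

The 2-pyridyl member's reaction energy less the cyclopropyl member's equals the energy of an exchange on paper, in which the 2-pyridyl member's reaction runs forwards and the cyclopropyl member's backwards.

On going from B3LYP/def2-SVP to B3LYP-D3(BJ)/def2-SVP the reaction energy of the cyclopropyl member shifts by -1.3 kcal/mol, the one of the 2-pyridyl member by -2.2 kcal/mol; that takes the difference from +4.0 kcal/mol to +3.1 kcal/mol: a change of 0.9 kcal/mol.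

In this class, where 399 pairs of 336 reactions are counted, one reaction energy shifts by 1.0 kcal/mol and a pair's difference by 0.3 kcal/mol (median sizes); in eight pairs out of ten the difference changes by 0.7 kcal/mol at most; for the 312 pairs that can be ranked at B3LYP/def2-SVP, the ranking at B3LYP-D3(BJ)/def2-SVP is the same in 297, reversed in 1 and too close to call in 14; this pair is part of that count.

Looking ahead to the next pair of this class, the difference at B3LYP/def2-SVP is kept as the estimate at B3LYP-D3(BJ)/def2-SVP, with 0.7 kcal/mol either way covering eight cases out of ten; the lower member stays the lower in 297 of 312 pairs that can be ranked; for a single reaction energy the median shift is 1.0 kcal/mol, two times the difference's 0.3 kcal/mol or more; what is measured is the change of level, not the error of either level.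

This pair's own difference changes by 0.9 kcal/mol between the two settings, outside the rule's 0.7 kcal/mol; the cyclopropyl member stays the lower member, at B3LYP/def2-SVP and at B3LYP-D3(BJ)/def2-SVP.

How often such an estimate holds was counted on some computed cases of the class; for further cases it may hold less often.

The reaction energies are better taken from ωB97M-V/def2-TZVP, which on the same geometries gives 0.0 kcal/mol for the cyclopropyl member and +3.5 kcal/mol for the 2-pyridyl member. In electronic energy the step for the 2-pyridyl member is therefore uphill, not downhill.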